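The ring in which the bonds change has five atoms at the saddle point of `CN(C)c1ccc([C:9]#[C:3][CH2:5][O:8][S:6]C)cc1>>CN(C)c1ccc([C:9]([S@:6](C)=[O:8])=[C:3]=[CH2:5])cc1`: C9, C3, C5, O8 and S6, with the new bond C9-S6 closing it. Reading the left side atom by atom: C9 is the alkyne carbon on the aryl ring, C3 is the other alkyne carbon, C5 is the methylene carbon on C3, O8 is bonded to C5, and S6 is bonded to O8 and to a methyl group. The aryl ring carries a dimethylamino group para to C9. Along that chain S6 and C9 are four bonds apart and share no bond. On the right side, S6 is bonded to C9, O8 is a double-bonded oxygen on S6 alone, and C9, C3 and C5 form a three-carbon chain with two double bonds, C5 being the methylene end. Both sides hold the same atoms, so the step is an isomerisation: an alkyne with a sulfur-oxygen link in its side chain goes over to an allene bearing a sulfoxide. Setting the two sides against each other, C9-S6 forms and C5-O8 breaks: one bond made, one bond lost. The rest is bond order: C3-C5 rises to a double bond, O8-S6 rises to a double bond, and C9-C3, triple as drawn, drops to a double bond. S6 keeps O8 throughout, and O8 trades C5 for a second bond to S6. The drawn product also gives S6 a defined configuration, with C9, O8 and the methyl group on it. The aryl ring, the dimethylamino group and the methyl group stand unchanged on both sides. Next question: how high is this saddle point?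

Energies are electronic, at B3LYP-D3(BJ)/def2-SVP; the barrier is counted from the minimum at the reactant end of the path; each number in a solvent rests on single points at the gas-phase geometries and is set against the gas phase; 0.5 kcal/mol or less counts as about the same. The calculation gives the step a barrier of 22.4 kcal/mol in the gas phase. The methyl group on S6 is drawn the same on both sides of the arrow. Acetonitrile lowers the barrier by 0.1 kcal/mol in the conductor-like model and raises it by 0.5 kcal/mol in SMD: both count as about the same as in the gas phase. Toluene lowers the barrier by 0.1 kcal/mol in the conductor-like model and raises it by 0.6 kcal/mol in SMD: the first counts as about the same as in the gas phase. The dimethylamino group stays on the aryl ring as drawn, para to C9. Acetonitrile and toluene leave the barrier about where the other does, 0.0 kcal/mol apart, both in the conductor-like model. The charges are IAO charges. The labelled atoms are C9, C3, C5, O8 and S6 as drawn, and at them C9-S6 forms, C5-O8 breaks, C3-C5 rises to a double bond, O8-S6 rises to a double bond and C9-C3 drops to a double bond. The labelled atoms bear 0.70 e more charge, whatever its sign, at the transition state than at the reactant end of the path. Take 100 steps computed alike whose labelled atoms bear over 0.10 e more charge, signs aside, at the transition state: acetonitrile in the conductor-like model lowers the barrier in 64 of them, leaves it about the same in 21 and raises it in 15; this step is among the 21 with about the same barrier; in SMD acetonitrile leaves this step's barrier about the same.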